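Let us stand at the reactant end of the path, with every bond still as drawn, and write the whole step on the board: `COC(=O)C[N+:9](=[CH2:1])[O-:4].CS(=O)(=O)/[CH:8]=[CH:3]/C>>COC(=O)C[N:9]1[CH2:1][C@H:3](C)[C@@H:8](S(C)(=O)=O)[O:4]1`. As drawn, from left to right, this step is a 1,3-dipolar cycloaddition of a nitrone to an alkene. One convention before we read the structures: bond orders are Wiberg bond orders in the IAO basis.

Take the left-hand partner, `COC(=O)C[N+:9](=[CH2:1])[O-:4]`. C1 is a methylene end, joined by a double bond to N9. N9 bears the formal plus, and O4 is attached to it by a single bond and bears the formal minus. The third substituent on N9 is a methylene group carrying the methyl ester, and the bonds of that arm are drawn alike on both sides of the arrow.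

The right-hand partner is `CS(=O)(=O)/[CH:8]=[CH:3]/C`. Its double bond joins C8 and C3. C8 bears the methylsulfonyl group, C3 bears a methyl group, and each of these two carbons also keeps one hydrogen.

Now read across the arrow. In the product, C1 is joined to C3 and O4 is joined to C8. C1-C3 forms and O4-C8 forms, which makes two new bonds. In the same step C1-N9 drops to a single bond, and C3-C8 drops to a single bond. The product, `COC(=O)C[N:9]1[CH2:1][C@H:3](C)[C@@H:8](S(C)(=O)=O)[O:4]1`, is a five-membered ring of N9, C1, C3, C8 and O4, with no formal charge on N9 or O4. The methyl group stays on C3 and the methylsulfonyl group stays on C8. The path we follow is the endo one, with the methylsulfonyl group as the reference group, and at its transition state the reacting atoms form a ring of five atoms.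

Now we walk along the path. The setting, unless another is named: electronic energy, B3LYP-D3(BJ)/def2-SVP, the gas phase, with a barrier measured from the complex of the two partners.

Let us look at the pair C1 and C3 and the pair O4 and C8. 50% into the stretch of the path in which the bonds change, the electronic energy at B3LYP-D3(BJ)/def2-SVP in the gas phase stands at 13.2 kcal/mol above the complex of the two partners; C1-C3 is 2.08 Å long (bond order 0.44), O4-C8 is 2.16 Å long (0.31).

Where does the transition state lie? The transition state is reached at 51% of the stretch of the path in which the bonds change.

How far have the two forming bonds come at that point? At the transition state the two forming bonds stand, on average, at 40% of their change in bond order; under 40% counts as early and over 60% as late, so it is central; the per cent of the stretch measures something else, the place on the way.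

And how high is the climb to it? The calculation gives a 13.2 kcal/mol barrier at B3LYP-D3(BJ)/def2-SVP in the gas phase, in electronic energy, above the complex of the two partners. Beside it the calculation places a 17.2 kcal/mol barrier at ωB97M-V/def2-TZVP//B3LYP-D3(BJ)/def2-SVP in the gas phase, in electronic energy, above the complex of the two partners.

The path runs in one stage.

Next we read C1-C3 and O4-C8 again, on the product side of the transition state. 98% into the stretch of the path in which the bonds change, the electronic energy at B3LYP-D3(BJ)/def2-SVP in the gas phase stands at 14.5 kcal/mol below the complex of the two partners; C1-C3 is 1.57 Å long (bond order 0.95), O4-C8 is 1.55 Å long (0.89).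

The path goes on beyond the point at 98% of that stretch: the energy there is still 10.1 kcal/mol above the minimum at the product end of the path. The calculation puts the step at a reaction energy of -24.6 kcal/mol at B3LYP-D3(BJ)/def2-SVP in the gas phase, in electronic energy, between the minima at the two ends of the path.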